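In `C[Si](C)(C)C[C:5]1=[CH:9][C@H:4](C)[O:6]1>>C[Si](C)(C)C[C:5](/[CH:9]=[CH:4]/C)=[O:6]` one bond has to break, O6-C4, and no atom pair that was apart on the left has to be newly joined. Three bonds change their order: O6-C5 rises to a double bond, C9-C4 rises to a double bond, and C5-C9 drops to a single bond. As drawn on the left, O6, C5, C9 and C4 make up a ring of four atoms, with a methyl group on C4 and a trimethylsilylmethyl group on C5. On the right the ring is gone: C5 carries O6 as a carbonyl oxygen, and the chain runs on through C9 to C4 and its methyl group, with the double bond drawn trans.

The step drawn here, read from left to right, is a four-electron ring opening of a 2H-oxete.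

What I want to know before planning around a ring like this is a height for the step, and how much that height depends on the level behind it. The saddle point and the minima on both sides were optimised at B3LYP-D3(BJ)/def2-SVP, and every other level here is a single point on those same geometries. How much does the barrier differ from level to level? How high is it at each one? And what does the reaction energy come to? What follows is electronic energy at B3LYP-D3(BJ)/def2-SVP in the gas phase wherever nothing else is named, with each barrier counted from the reactant at its lowest located minimum.

I take the levels one functional after another, and one basis set after another within each. Changing the basis set comes at the start: set against B3LYP-D3(BJ)/def2-SVP, B3LYP-D3(BJ)/6-31G(d)//B3LYP-D3(BJ)/def2-SVP moves the barrier, counted from the reactant at its lowest located minimum, by 0.4 kcal/mol, which counts as about the same, both in electronic energy in the gas phase. Next comes a second basis set: set against B3LYP-D3(BJ)/def2-SVP, B3LYP-D3(BJ)/def2-TZVP//B3LYP-D3(BJ)/def2-SVP lowers the barrier, counted from the reactant at its lowest located minimum, by 1.7 kcal/mol, both in electronic energy in the gas phase. A new functional enters on the geometry's own basis set: set against B3LYP-D3(BJ)/def2-SVP, PBE0-D3(BJ)/def2-SVP//B3LYP-D3(BJ)/def2-SVP raises the barrier, counted from the reactant at its lowest located minimum, by 3.5 kcal/mol, both in electronic energy in the gas phase. With that same functional on the second basis set, set against B3LYP-D3(BJ)/def2-SVP, PBE0-D3(BJ)/def2-TZVP//B3LYP-D3(BJ)/def2-SVP raises the barrier, counted from the reactant at its lowest located minimum, by 2.2 kcal/mol, both in electronic energy in the gas phase. The line closes with a third functional: set against B3LYP-D3(BJ)/def2-SVP, ωB97M-V/def2-TZVP//B3LYP-D3(BJ)/def2-SVP raises the barrier, counted from the reactant at its lowest located minimum, by 2.7 kcal/mol, both in electronic energy in the gas phase.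

Now the heights themselves, in the same order behind the geometry's own level. With the saddle point and the minima on both sides kept as optimised at B3LYP-D3(BJ)/def2-SVP, the barrier in electronic energy above the reactant at its lowest located minimum in the gas phase comes to 22.3 kcal/mol at B3LYP-D3(BJ)/def2-SVP, 22.0 kcal/mol at B3LYP-D3(BJ)/6-31G(d), 20.6 kcal/mol at B3LYP-D3(BJ)/def2-TZVP, 25.9 kcal/mol at PBE0-D3(BJ)/def2-SVP, 24.6 kcal/mol at PBE0-D3(BJ)/def2-TZVP and 25.0 kcal/mol at ωB97M-V/def2-TZVP.

The other end of the step is the open-chain carbonyl compound set against the ring. For the step as drawn, the calculation has a reaction energy in electronic energy between the separate, relaxed molecules of the two sides at B3LYP-D3(BJ)/def2-SVP in the gas phase that comes to -28.2 kcal/mol. Beside it stand a reaction energy in electronic energy between the separate, relaxed molecules of the two sides at B3LYP-D3(BJ)/6-31G(d)//B3LYP-D3(BJ)/def2-SVP in the gas phase that comes to -28.5 kcal/mol and a reaction energy in electronic energy between the separate, relaxed molecules of the two sides at B3LYP-D3(BJ)/def2-TZVP//B3LYP-D3(BJ)/def2-SVP in the gas phase that comes to -29.7 kcal/mol. Then come a reaction energy in electronic energy between the separate, relaxed molecules of the two sides at PBE0-D3(BJ)/def2-SVP//B3LYP-D3(BJ)/def2-SVP in the gas phase that comes to -23.5 kcal/mol and a reaction energy in electronic energy between the separate, relaxed molecules of the two sides at PBE0-D3(BJ)/def2-TZVP//B3LYP-D3(BJ)/def2-SVP in the gas phase that comes to -24.2 kcal/mol. The line closes with a reaction energy in electronic energy between the separate, relaxed molecules of the two sides at ωB97M-V/def2-TZVP//B3LYP-D3(BJ)/def2-SVP in the gas phase that comes to -24.9 kcal/mol.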